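`C[CH:7]([N:6]=[O:5])[C:3](N)=O`

Which bonds between C3, N6 and C7 have to be made and broken in `C[CH:7]([N:6]=[O:5])[C:3](N)=O>>C/[CH:7]=[N+:6](\[O-:5])[C:3](N)=O`? A carbon-nitrogen bond forms, a carbon-carbon bond breaks, a carbon-nitrogen single bond becomes a double bond and a nitrogen-oxygen double bond becomes a single bond: this step and the other members of its class, steps that start from one molecule, taken from a public data set and computed anew, share this pattern of bonds. The sorting looks at the changing bonds and at which of them share an atom, at nothing beyond in the molecule; the members hold up to 9 non-hydrogen atoms.

What is the starting molecule? It is the primary amide of propanoic acid with a nitroso group on its alpha carbon. That carbon is C7, and it carries a methyl group, one hydrogen, the nitroso nitrogen N6 and the amide carbonyl carbon C3. N6 is joined to O5 by a double bond, and C3 bears the carbonyl oxygen and the amino group.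

Where does the amide carbon go? C7-C3 breaks and C3-N6 forms in the same step, which carries C3 with its oxygen and amino group from C7 across to the neighbouring N6.

What becomes of the bonds around N6? C7-N6 rises to a double bond and N6-O5 drops to a single bond.

What is new in the product? N6 now bears C3 and a formal positive charge, O5 bears a formal negative charge, and C7, with its methyl group and hydrogen, is the carbon end of the new double bond.

What shape do the reacting atoms take at the saddle point? There C3, C7 and N6 form a three-membered ring, with O5 outside it.

Electronic energies in the gas phase, barriers from the minimum at the reactant end of the path; both levels on geometries from B3LYP-D3(BJ)/def2-SVP.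

From B3LYP-D3(BJ)/def2-SVP to ωB97M-V/def2-TZVP this step's barrier goes from 31.9 kcal/mol to 35.3 kcal/mol: by +3.4 kcal/mol. Eight of ten of the 33 steps of its class computed alike show a move between +2.6 kcal/mol and +5.7 kcal/mol, with a median of +4.0 kcal/mol: this step lies inside that span. With the median of the class added, the barrier at B3LYP-D3(BJ)/def2-SVP met the one at ωB97M-V/def2-TZVP within 1.7 kcal/mol in eight of ten or more of the counted steps; the same sum and allowance serve for a next step computed alike. Left as it stands, this step's 31.9 kcal/mol at B3LYP-D3(BJ)/def2-SVP lies 3.4 kcal/mol from its barrier at ωB97M-V/def2-TZVP; adding the median gives 35.9 kcal/mol and leaves 0.6 kcal/mol: within the allowance. The 33 steps counted include this step.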